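`C/[N+:5]([O-:1])=[CH:7]/c1cccc(Cl)c1.C[C:4]#[C:2]C(F)F`

What is the barrier of this step, and what value does it take in each kind of energy?

C7 of the first partner bears a hydrogen and an aryl ring carrying chlorine. Its neighbour N5 bears a methyl group and O1, and O1 carries the formal negative charge. In the second partner, the alkyne carbon C4 bears a methyl group and C2 a difluoromethyl group. The reaction as drawn is `C/[N+:5]([O-:1])=[CH:7]/c1cccc(Cl)c1.C[C:4]#[C:2]C(F)F>>C[N:5]1[O:1][C:2](C(F)F)=[C:4](C)[C@@H:7]1c1cccc(Cl)c1`. As drawn, from left to right, this step is a 1,3-dipolar cycloaddition of a nitrone to an alkyne. Two bonds form, C7-C4 and O1-C2, and the reacting atoms make a ring of five atoms at the transition state. C7-N5 drops to a single bond. C4-C2 is drawn triple on the left and double on the right.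

The forecaster reasoned that the difluoromethyl group would withdraw electron density and narrow the frontier gap. It pictured an asynchronous transition state with partly formed new bonds. It expected some conjugation between the nitrone and the aryl ring to be lost. The linear alkyne would have to bend at both carbons. The forecaster assumed that the complex would already hold the partners oriented. Pi bonding would give way to two new sigma bonds, and that exchange should make the reaction energy negative. The lost conjugation of the nitrone and the aryl ring was thought to offset part of this.

The setting, unless another is named: electronic energy, ωB97M-V/def2-TZVP//B3LYP-D3(BJ)/def2-SVP, the gas phase, with a barrier measured from the complex of the two partners. The calculation finds a barrier of 22.6 kcal/mol at ωB97M-V/def2-TZVP//B3LYP-D3(BJ)/def2-SVP in the gas phase, in electronic energy, above the complex of the two partners. The blind forecast of 14.0 kcal/mol for the barrier in electronic energy above the complex of the two partners at ωB97M-V/def2-TZVP//B3LYP-D3(BJ)/def2-SVP in the gas phase was 8.6 kcal/mol too low.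

Zero-point energy comes next, and the step then has a barrier of 22.5 kcal/mol at ωB97M-V/def2-TZVP//B3LYP-D3(BJ)/def2-SVP in the gas phase, in electronic energy with zero-point energy, above the complex of the two partners. The enthalpy of activation is the heat that must be supplied at constant pressure to carry the complex to the transition state. For this step the saddle point stands at a barrier of 21.6 kcal/mol at ωB97M-V/def2-TZVP//B3LYP-D3(BJ)/def2-SVP in the gas phase, in enthalpy, above the complex of the two partners. The harmonic treatment yields a barrier of 23.9 kcal/mol at ωB97M-V/def2-TZVP//B3LYP-D3(BJ)/def2-SVP in the gas phase, in free energy (harmonic, 1 atm), above the complex of the two partners. With the standard state changed, that treatment gives a barrier of 23.9 kcal/mol at ωB97M-V/def2-TZVP//B3LYP-D3(BJ)/def2-SVP in the gas phase, in free energy (harmonic, 1 M), above the complex of the two partners. Handling the low modes after Grimme yields a barrier of 23.5 kcal/mol at ωB97M-V/def2-TZVP//B3LYP-D3(BJ)/def2-SVP in the gas phase, in free energy (low modes after Grimme, 1 atm), above the complex of the two partners. The other standard state then gives a barrier of 23.5 kcal/mol at ωB97M-V/def2-TZVP//B3LYP-D3(BJ)/def2-SVP in the gas phase, in free energy (low modes after Grimme, 1 M), above the complex of the two partners.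

The step leads to the product `CC1=C(C(F)F)ON(C)[C@H]1c1cccc(Cl)c1`. The path ends with a -31.0 kcal/mol reaction energy at B3LYP-D3(BJ)/def2-SVP in the gas phase, in electronic energy, between the minima at the two ends of the path. The step also carries a -37.9 kcal/mol reaction energy at ωB97M-V/def2-TZVP//B3LYP-D3(BJ)/def2-SVP in the gas phase, in electronic energy, between the minima at the two ends of the path. The blind forecast of -45.0 kcal/mol for the reaction energy in electronic energy between the minima at the two ends of the path at ωB97M-V/def2-TZVP//B3LYP-D3(BJ)/def2-SVP in the gas phase was 7.1 kcal/mol too low.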